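`O=[C:7]1[CH2:9]/[C:1](=C\Cc2ccccc2)[O:2]1>>O=[C:7]=[O:2].C(Cc1ccccc1)=[C:1]=[CH2:9]`

`O=[C:7]1[CH2:9]/[C:1](=C\c2ncco2)[O:2]1>>O=[C:7]=[O:2].C(c1ncco1)=[C:1]=[CH2:9]`

Read from left to right, both reactions drawn here are of one class: each is a loss of carbon dioxide from a 4-alkylidene beta-lactone to an allene.

The single change between the two structures is the group on the unlabelled alkene carbon outside the ring. The benzyl member has a benzyl group there, a methylene linked to a phenyl ring. The oxazol-2-yl member has an oxazole ring there, bound through its carbon between nitrogen and oxygen. The rest of the two reactants is identical. Each reactant is a four-membered lactone. Round the ring, O2 is bonded to the carbonyl carbon C7, C7 to the methylene carbon C9, C9 to C1, and C1 back to O2; C1 also carries the double bond to the alkene carbon that bears the group. Two bonds break in both reactions: C9-C7 and O2-C1. C9-C1 rises to a double bond, and C7-O2 rises to a double bond. The changed group stands on the atom next to C1, and that atom keeps its double bond to C1 as drawn. Both reactions give carbon dioxide, built from C7, O2 and the carbonyl oxygen. The other product is an allene, with C9 as its methylene end, C1 at its centre, and the group on its third carbon.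

The numbers compared are electronic energies at B3LYP-D3(BJ)/def2-SVP; a barrier means, for both members, the height above the reactant at its lowest located minimum; gaps of 1.0 kcal/mol or less are left uncalled; both media are asked on one set of geometries, optimised in the gas phase. The benzyl member comes to a barrier of 47.5 kcal/mol in the gas phase, the oxazol-2-yl member to one of 53.3 kcal/mol, a gap of 5.8 kcal/mol with the benzyl member as the lower. In a conductor-like polarizable continuum model of acetonitrile one finds a barrier of 44.5 kcal/mol for the benzyl member and of 50.9 kcal/mol for the oxazol-2-yl member: the two lie 6.4 kcal/mol apart, and the benzyl member has the lower barrier. Going from the gas phase to the conductor-like model of acetonitrile, the barrier of the benzyl member moves by -3.0 kcal/mol, that of the oxazol-2-yl member by -2.4 kcal/mol; the gap between the two, counted as the oxazol-2-yl member's barrier less the benzyl member's, changes from +5.8 kcal/mol to +6.4 kcal/mol, by 0.6 kcal/mol. Across 48 counted pairs of 48 reactions in this class, the same change of medium moves a barrier by 2.4 kcal/mol in the median and a pair's gap by 1.3 kcal/mol, sizes without sign; eight of ten gaps move by 2.5 kcal/mol or less; the order that is called in the gas phase, in 35 pairs, stands in the conductor-like model of acetonitrile in 31, is turned round in 1 and is too close to call in 3; this pair is one of those counted. For a further pair of this class, the estimate of the gap in the conductor-like model of acetonitrile is the gap in the gas phase, to within 2.5 kcal/mol in eight cases of ten; a barrier by itself moves by 2.4 kcal/mol in the median, more than a gap (1.3 kcal/mol) but less than twice as far; what is counted is how the change of medium carries through a pair, not the error of the continuum model. The gap of this pair moves by 0.6 kcal/mol, which lies within the 2.5 kcal/mol of eight in ten; and the order stands: the lower barrier is the benzyl member's in the gas phase and in the conductor-like model of acetonitrile.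

How often such an estimate holds was counted on some computed cases of the class; for further cases it may hold less often.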